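Which bonds change in the step `CC/[CH:7]=[CH:8]/[CH2:9][Se@@:6](C)=[O:3]>>CC[C@@H:7]([CH:8]=[CH2:9])[O:3][Se:6]C`, and what barrier does it have? C7-O3 has to be made and C9-Se6 has to be broken. The step drawn here, read from left to right, is a [2,3]-sigmatropic rearrangement of an allylic sulfoxide or selenoxide (the Mislow-Evans type). The reactant is a selenoxide: Se6 carries a methyl group, the oxygen O3 by a double bond, and the methylene carbon C9, and it is a stereocentre as drawn. C9 is joined to C8, and C8 to C7 by a trans double bond; C7 carries an ethyl group and one hydrogen. In the product, O3 links C7 to Se6, and C7 is a stereocentre bearing the ethyl group, one hydrogen and a vinyl group made of C8 and C9, with C9 as its methylene end. C8-C9 rises to a double bond, C7-C8 drops to a single bond and Se6-O3 drops to a single bond. At the saddle point the reacting atoms O3, Se6, C9, C8 and C7 form a ring of five atoms. Barriers are told in electronic energy, at B3LYP-D3(BJ)/def2-SVP; the zero of every barrier is the reactant at its lowest located minimum; the geometries are those optimised in the gas phase, and a solvent model enters by single-point energies on them. In the gas phase this step's barrier is 7.4 kcal/mol; in a conductor-like polarizable continuum model of toluene it is 9.2 kcal/mol: the change of medium shifts the barrier by +1.8 kcal/mol. Looking at all 157 counted steps of this class, the same change of medium shifts the barrier by +1.5 kcal/mol in the median, and by +1.0 kcal/mol to +1.8 kcal/mol in eight of ten; this step is one of the counted; it lies at the upper edge of that span. Turning to a further step of this class, the class's rule gives that step's barrier in the conductor-like model of toluene as the one in the gas phase plus 1.5 kcal/mol, the margin being 0.5 kcal/mol, the span's greatest distance from the median; the margin speaks of the shift alone and leaves open whether the continuum model is right. Carried out on this step, the rule gives 7.4 kcal/mol plus 1.5 kcal/mol, that is 8.9 kcal/mol; the calculation in the conductor-like model of toluene gives 9.2 kcal/mol, and that leaves 0.3 kcal/mol, inside the margin; the barrier in the gas phase, left as it is, lies 1.8 kcal/mol from the value computed in the conductor-like model of toluene.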